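In `Fc1c(F)c(F)c([C:6]#[N+:4][N-:8][C:9]2=[C:7]([CH3:5])CCC2)c(F)c1F>>Fc1c(F)c(F)c(/[CH:6]=[N:4]/[N:8]=[C:9]2/CCC[C:7]2=[CH2:5])c(F)c1F`, the bond to be made is H5-C6 and the bond to be broken is H5-C5. As drawn, from left to right, this step is a [1,6] shift of hydrogen from a methyl group, cis to the dipole on the far carbon of the vinyl group, to the nitrile carbon of an N-vinyl nitrile imine, giving an azine. This shift is one of two rival steps of this nitrile imine, and this calculation does not show it to beat the other, ring closure to a 4H-pyrazole.

The reactant has a formal positive charge on N4 and a formal negative charge on N8, and it is neutral overall. C6 is joined by a triple bond to N4 and bears a pentafluorophenyl group, a benzene ring with fluorine on each of the five carbons that are free of the link to C6. N8 is joined to C9, and C9 is joined by a double bond to C7. These two carbons belong to a five-membered ring, which three methylene groups complete. C5 is a methyl carbon on C7, and H5 is one of its three hydrogens. C6 holds no hydrogen in the reactant; in the product it bears H5, the pentafluorophenyl group and N4. As H5 passes to C6, C5-C7 rises to a double bond, and C5 becomes a methylene end with two hydrogens, outside the ring. C7-C9 drops to a single bond. C9-N8 rises to a double bond. N4-C6, drawn triple in the reactant, is drawn double in the product. The product carries no formal charges.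

One level serves throughout, B3LYP-D3(BJ)/def2-SVP, and the energies are electronic; a barrier is counted from the reactant at its lowest located minimum; a solvent model enters by single points alone, on the geometries optimised in the gas phase. For this step the calculation gives a barrier of 26.7 kcal/mol in the gas phase and of 26.0 kcal/mol in a conductor-like polarizable continuum model of toluene: the change of medium shifts the barrier by -0.7 kcal/mol. In the class as counted, 99 steps, the shift of the barrier has -0.3 kcal/mol as its median and -0.5 kcal/mol to -0.1 kcal/mol as the span of eight in ten; this step belongs to those counted and lies below that span. As for a further step of this class, its barrier in the gas phase less 0.3 kcal/mol stands for the one in the conductor-like model of toluene, the margin being 0.2 kcal/mol (so far does the span reach from its median); no error of a continuum model is in that margin, only the spread of the shift; with 0.2 kcal/mol of margin on 0.3 kcal/mol, eight cases of ten share the sign of the shift, while its size runs from -0.5 kcal/mol to -0.1 kcal/mol: which way is settled, how far is not. With this step's own numbers the rule reads 26.7 kcal/mol less 0.3 kcal/mol, or 26.4 kcal/mol, while the conductor-like model of toluene gives 26.0 kcal/mol, and that leaves 0.4 kcal/mol, outside the margin; had nothing been taken off, 0.7 kcal/mol would lie between the two.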